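`FC(F)c1ccc([C:5]#[N+:2][S-:6])cc1.Br[C:1]#[CH:3]`

On the reacting carbon C5 of `FC(F)c1ccc([C:5]#[N+:2][S-:6])cc1` sits a benzene ring that carries a difluoromethyl group para to C5, and on the reacting carbon C1 of `Br[C:1]#[CH:3]` sits a bromine atom, while the other alkyne carbon, C3, bears one hydrogen. The step as drawn is `FC(F)c1ccc([C:5]#[N+:2][S-:6])cc1.Br[C:1]#[CH:3]>>FC(F)c1ccc(-[c:5]2[n:2][s:6][c:1](Br)[cH:3]2)cc1`. The step drawn here, read from left to right, is a 1,3-dipolar cycloaddition of a nitrile sulfide to an alkyne. In the nitrile sulfide a chain of three atoms runs from C5 through N2 to S6. C5 and N2 are joined by a triple bond, N2 carries a formal positive charge and S6 a formal negative charge. Neither N2 nor S6 bears a substituent. In the alkyne, C1 and C3 are joined by a triple bond, and each of these carbons has one substituent. The two ends of the chain, C5 and S6, are the atoms that take up the alkyne carbons. C5-C3 forms between the aryl-bearing carbon and the hydrogen-bearing carbon, and S6-C1 forms between sulfur and the bromine-bearing carbon. The middle atom, N2, takes no new partner. C5-N2 and C3-C1, triple bonds on the reactant side, are drawn as ring bonds on the product side. No bond breaks as drawn and no atom leaves, so the two molecules combine into one. The product `FC(F)c1ccc(-[c:5]2[cH:3][c:1](Br)[s:6][n:2]2)cc1` holds a new five-membered ring in which nitrogen and sulfur are neighbours; C5 bears the aryl group, C1 bromine and C3 hydrogen, and the formal charges on N2 and S6 are gone. Counted from the separated molecules: electronic energies, gas phase, geometries from B3LYP-D3(BJ)/def2-SVP throughout. This step's barrier reads 15.5 kcal/mol at B3LYP/def2-SVP and 8.6 kcal/mol at B3LYP-D3(BJ)/def2-SVP, a move by -6.9 kcal/mol. That move has a median of -8.1 kcal/mol in its class (298 steps computed alike) and runs from -10.0 kcal/mol to -6.1 kcal/mol in eight of ten: this step lies inside that span. A next step of this class computed alike: its barrier at B3LYP/def2-SVP plus the class's median, give or take 2.0 kcal/mol, is what to expect at B3LYP-D3(BJ)/def2-SVP: it held in eight of ten or more of these steps. This step's own sum, 7.4 kcal/mol, misses its barrier at B3LYP-D3(BJ)/def2-SVP by 1.2 kcal/mol: within the allowance.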